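`C/[N:6]=[N+:8](\C)[N-:9]C1CC1.FC(F)[C:4]#[CH:7]`

N6 and N8 each carry a methyl group and N9 carries a cyclopropyl group. On the alkyne, C4 carries the difluoromethyl group and C7 carries a hydrogen. The step as drawn: `C/[N:6]=[N+:8](\C)[N-:9]C1CC1.FC(F)[C:4]#[CH:7]>>C[N:6]1[N:8](C)[N:9](C2CC2)[C:4](C(F)F)=[CH:7]1`.

As drawn, from left to right, this step is a 1,3-dipolar cycloaddition of an azimine to an alkyne.

Two bonds form, N6-C7 and N9-C4. C7-C4 drops to a double bond and N6-N8 drops to a single bond. The product holds a ring of five atoms.

What should the climb look like from the structures alone? The forecaster judged the azimine a reactive dipole of high energy. It expected the open C7 end to approach the dipole terminus readily. The forecaster thought the difluoromethyl group on C4 would cost something on meeting the cyclopropyl group on N9. It reasoned that the linear alkyne would have to distort, and that this should add to the barrier. For the far side of the step, the forecaster reasoned that turning the carbon-carbon triple bond into a double bond within a ring would be exothermic. It reasoned that the azimine would give up its charge separation as well.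

Time for numbers. Unless something else is named, an energy here is an electronic energy at ωB97M-V/def2-TZVP on geometries from B3LYP-D3(BJ)/def2-SVP in the gas phase, and a barrier is counted from the separated molecules.

Start with the bare electronic energy. The saddle point has a barrier in electronic energy above the separated molecules at ωB97M-V/def2-TZVP//B3LYP-D3(BJ)/def2-SVP in the gas phase that comes to 11.1 kcal/mol.

The blind forecast of 15.0 kcal/mol for the barrier in electronic energy above the separated molecules at ωB97M-V/def2-TZVP//B3LYP-D3(BJ)/def2-SVP in the gas phase lies 3.9 kcal/mol over the calculated value.

Zero-point energy is the vibrational energy that a molecule keeps even in its lowest state. With that term included, the step has a barrier in electronic energy with zero-point energy above the separated molecules at ωB97M-V/def2-TZVP//B3LYP-D3(BJ)/def2-SVP in the gas phase that comes to 12.1 kcal/mol.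

Enthalpy is the next kind to look at, with a barrier in enthalpy above the separated molecules at ωB97M-V/def2-TZVP//B3LYP-D3(BJ)/def2-SVP in the gas phase that comes to 11.7 kcal/mol. Going from electronic energy to enthalpy at B3LYP-D3(BJ)/def2-SVP in the gas phase moves the barrier, counted from the separated molecules, by 0.7 kcal/mol, which counts as about the same.

Then free energy, where the calculation has a barrier in free energy (harmonic, 1 atm) above the separated molecules at ωB97M-V/def2-TZVP//B3LYP-D3(BJ)/def2-SVP in the gas phase that comes to 24.8 kcal/mol. Going from electronic energy to free energy (harmonic, 1 atm) at B3LYP-D3(BJ)/def2-SVP in the gas phase raises the barrier, counted from the separated molecules, by 13.8 kcal/mol. Treating the low modes after Grimme gives a barrier in free energy (low modes after Grimme, 1 atm) above the separated molecules at ωB97M-V/def2-TZVP//B3LYP-D3(BJ)/def2-SVP in the gas phase that comes to 25.6 kcal/mol.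

The standard state is the last thing to vary. Here the step has a barrier in free energy (harmonic, 1 M) above the separated molecules at ωB97M-V/def2-TZVP//B3LYP-D3(BJ)/def2-SVP in the gas phase that comes to 22.9 kcal/mol. With the Grimme treatment it has a barrier in free energy (low modes after Grimme, 1 M) above the separated molecules at ωB97M-V/def2-TZVP//B3LYP-D3(BJ)/def2-SVP in the gas phase that comes to 23.7 kcal/mol.

Now where the step leads. The overall reaction has a reaction energy in electronic energy between the separate, relaxed molecules of the two sides at ωB97M-V/def2-TZVP//B3LYP-D3(BJ)/def2-SVP in the gas phase that comes to -60.7 kcal/mol.

The blind forecast of -52.0 kcal/mol for the reaction energy in electronic energy between the separate, relaxed molecules of the two sides at ωB97M-V/def2-TZVP//B3LYP-D3(BJ)/def2-SVP in the gas phase lies 8.7 kcal/mol over the calculated value.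

The path has a reaction energy in electronic energy between the minima at the two ends of the path at ωB97M-V/def2-TZVP//B3LYP-D3(BJ)/def2-SVP in the gas phase that comes to -53.4 kcal/mol.

The geometry method gives a reaction energy in electronic energy between the minima at the two ends of the path at B3LYP-D3(BJ)/def2-SVP in the gas phase that comes to -51.7 kcal/mol.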